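Take the step as drawn, `Brc1ccc([C:4]#[N+:2][CH-:6]/[CH:8]=[CH:9]\[CH3:1])cc1>>Brc1ccc(/[CH:4]=[N:2]/[CH:6]=[CH:8]\[CH:9]=[CH2:1])cc1`. The bond H1-C4 has to form and the bond H1-C1 has to break. What else has to change? Read along the chain from the methyl carbon C1 through C9, C8, C6 and N2 to C4: six atoms, and H1 has to travel from one end of that chain to the other. In the drawing, C1-C9 rises to a double bond, C9-C8 drops to a single bond, C8-C6 rises to a double bond and N2-C4 drops from a triple to a double bond. On the left N2 carries a formal plus charge and C6 a formal minus charge; on the right both atoms are neutral. The benzene ring with its bromine is drawn alike on both sides. The step drawn here, read from left to right, is a [1,6] shift of hydrogen from a methyl group, cis to the dipole on the far carbon of the vinyl group, to the nitrile carbon of a C-vinyl nitrile ylide, giving a 2-azatriene.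

What has to be known next? A height for the saddle point, and any such height belongs to some level. The saddle point and the minima on both sides were optimised at B3LYP-D3(BJ)/def2-SVP; the other two levels are single points on those geometries. Two questions stand open. What does B3LYP-D3(BJ)/def2-TZVP do to the number? And what does PBE0-D3(BJ)/def2-SVP do to it?

A convention comes before any figure: here the level is B3LYP-D3(BJ)/def2-SVP in the gas phase, energies are told in electronic energy and a barrier is measured from the reactant at its lowest located minimum, save where something else is named.

The sceptic's opening check is a second basis set with the same functional name: going from B3LYP-D3(BJ)/def2-SVP to B3LYP-D3(BJ)/def2-TZVP//B3LYP-D3(BJ)/def2-SVP, in electronic energy in the gas phase, raises the barrier, counted from the reactant at its lowest located minimum, by 1.4 kcal/mol. The next check is a second functional with the basis set of the optimisation: going from B3LYP-D3(BJ)/def2-SVP to PBE0-D3(BJ)/def2-SVP//B3LYP-D3(BJ)/def2-SVP, in electronic energy in the gas phase, lowers the barrier, counted from the reactant at its lowest located minimum, by 1.3 kcal/mol.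

Those are differences, and a difference leaves the height itself open. How high is the saddle point, then, level by level? The level of the optimisation yields a barrier that comes to 11.7 kcal/mol in electronic energy above the reactant at its lowest located minimum at B3LYP-D3(BJ)/def2-SVP in the gas phase. The second basis set yields a barrier that comes to 13.1 kcal/mol in electronic energy above the reactant at its lowest located minimum at B3LYP-D3(BJ)/def2-TZVP//B3LYP-D3(BJ)/def2-SVP in the gas phase. The second functional yields a barrier that comes to 10.4 kcal/mol in electronic energy above the reactant at its lowest located minimum at PBE0-D3(BJ)/def2-SVP//B3LYP-D3(BJ)/def2-SVP in the gas phase.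

One question is left: where does the neutral azatriene on the right lie against the ylide on the left? For the step as a whole, the level of the optimisation gives a reaction energy of -26.6 kcal/mol in electronic energy between the reactant and the product, each at its lowest located minimum at B3LYP-D3(BJ)/def2-SVP in the gas phase. The second basis set gives a reaction energy of -27.2 kcal/mol in electronic energy between the reactant and the product, each at its lowest located minimum at B3LYP-D3(BJ)/def2-TZVP//B3LYP-D3(BJ)/def2-SVP in the gas phase. The second functional gives a reaction energy of -26.3 kcal/mol in electronic energy between the reactant and the product, each at its lowest located minimum at PBE0-D3(BJ)/def2-SVP//B3LYP-D3(BJ)/def2-SVP in the gas phase.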